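Start with the groups in the drawing: `COC(=O)c1ccc(/[CH:3]=[CH:9]\[CH2:2][N:7]=[N+:5]=[N-:8])cc1>>COC(=O)c1ccc([C@H:3]([CH:9]=[CH2:2])[N:8]=[N+:5]=[N-:7])cc1`. As drawn, from left to right, this step is a [3,3]-sigmatropic shift of an allylic azide (Winstein rearrangement). On the left, C3 carries one hydrogen and a benzene ring, and that ring bears a methyl ester para to C3. C3 is double-bonded to C9, which carries one hydrogen, and the benzene ring and C2 stand cis across that double bond. C2 is a methylene carbon with two hydrogens, and it holds the azide through N7. The azide chain runs N7, N5, N8, with the positive formal charge on the central N5 and the negative one on the end atom N8, which carries nothing else. The atoms that take part make an open chain: N8, N5, N7, C2, C9, C3. Its two ends, N8 and C3, are not bonded in the reactant. In this step N8-C3 forms and N7-C2 breaks. C9-C3 drops to a single bond, and C2-C9 rises to a double bond. In the product the azide hangs from C3 through N8, and N7 is the new free end, bearing the negative formal charge. C3 is now a stereocentre, drawn as one enantiomer, with a hydrogen, the benzene ring, N8 and a vinyl group on it; C2 is the terminal methylene of that vinyl group. Gas phase, electronic energies, barriers from the reactant at its lowest located minimum; the geometries come from B3LYP-D3(BJ)/def2-SVP. +1.8 kcal/mol: by so much this step's barrier moves from B3LYP-D3(BJ)/def2-SVP, 26.6 kcal/mol, to ωB97M-V/def2-TZVP, 28.4 kcal/mol. That move has a median of +2.5 kcal/mol in its class (71 steps computed alike) and runs from +2.1 kcal/mol to +3.3 kcal/mol in eight of ten: this step lies under the lower end of that span. What carries over to a next step computed alike is the barrier at B3LYP-D3(BJ)/def2-SVP plus the class's median, with an allowance of 0.8 kcal/mol, as an estimate of the barrier at ωB97M-V/def2-TZVP: in the class itself that held for eight of ten or more of the steps. Taken as it is, this step's barrier at B3LYP-D3(BJ)/def2-SVP misses the one at ωB97M-V/def2-TZVP by 1.8 kcal/mol; adding the median gives 29.1 kcal/mol and leaves 0.7 kcal/mol: within the allowance; the allowance is the longer of the span's two sides from the median, so a step beyond the end nearer the median can still lie within the allowance. This step does not belong to the 71 steps counted.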